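The path starts at its reactant end, where every bond is still as drawn: `c1cc([C:4]2=[CH:2][CH2:11][CH:8]=[CH:6][CH2:1]2)ccn1>>c1cc(-[c:4]2[cH:1][cH:6][cH:8][cH:11][cH:2]2)ccn1.[H][H]`. The step drawn here, read from left to right, is a loss of dihydrogen from a cyclohexa-1,4-diene to an arene.

The reactant, `[CH:8]1=[CH:6][CH2:1][C:4](c2ccncc2)=[CH:2][CH2:11]1`, is two rings joined by one single bond. One is a pyridine ring, with its nitrogen opposite the carbon that carries the link. The other is a six-membered carbon ring with two double bonds in it. Walk round that carbon ring from the link. C4 bears the pyridine ring and is doubly bonded to C2. C2 is singly bonded to C11, and C11 is singly bonded to C8. C8 is doubly bonded to C6, C6 is singly bonded to C1, and C1 is singly bonded to C4, which completes the ring.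

C1 and C11 are the two methylene carbons of the ring. C1 carries H1 and a second hydrogen, and C11 carries H11 and a second hydrogen. These two carbons stand opposite each other, with two ring carbons between them on either side. The pyridine ring is the one substituent on the carbon ring, and it stands on C4, next to C1. The other neighbour of C1 is C6, which carries one hydrogen. The neighbours of C11 are C2 and C8, and each of them also carries one hydrogen.

Now the bonds that change. H1-C1 breaks, C11-H11 breaks, and H1-H11 forms: two bonds break and one forms. H1 and H11 leave the ring as `[H][H]`, and the second hydrogen on each methylene carbon stays on its carbon. All six ring carbons stay in the ring. C1-C6, C1-C4, C8-C11 and C11-C2 are single bonds in the reactant, and each gains double-bond character. C6-C8 and C2-C4 are the two double bonds of the reactant, and each gives up double-bond character. The product, `[cH:8]1[cH:6][cH:1][c:4](-c2ccncc2)[cH:2][cH:11]1`, has a benzene ring in place of the diene ring, joined to the pyridine ring through C4.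

A bond's progress is the share made of its change in Wiberg bond order from end to end of the path; the energies, electronic, in the gas phase, at B3LYP-D3(BJ)/def2-SVP, count from the minimum at the reactant end of the path. The step has a barrier of 46.2 kcal/mol and a reaction energy of -2.6 kcal/mol. The saddle point in numbers: H1-H11 1.03 Å (bond order 0.42), H1-C1 1.50 Å (bond order 0.47) and C11-H11 1.51 Å (bond order 0.45). There the three forming and breaking bonds have come 48% of their way on the mean; in its class, 45 steps computed alike, the median is 47% and eight of ten lie between 46% and 48%: this step lies at the upper edge of that span, within a point of its end. Cut in two at their median reaction energy, -3.4 kcal/mol, these steps part so: the more downhill half has its saddle points at a median of 46%, the other half at 48%: in this class the bonds have come less far at the saddle points of the more downhill steps; this step is of the less downhill half. Beside two other classes computed alike, from the most downhill on, each with its median reaction energy and the median of how far the bonds have come at its saddle points: a Diels-Alder reaction, 3,848 steps: -34.9 kcal/mol, 35%; a 1,3-dipolar cycloaddition of a nitrone to an alkene, 415 steps: -20.9 kcal/mol, 39%; this step's class, 45 steps: -3.4 kcal/mol, 47%. Eight of ten or more of the steps of this step's class keep within one point of its median; allow for as much on a next step of the class; less far the more downhill that next step is.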